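At the reactant end of the path, before any bond has started to change, both molecules are still intact ketenes, and the reaction as drawn runs `C[CH:4]=[C:1]=O.COC=[C:8]=[O:3]>>CO/C=[C:8]1\[C@H:4](C)[C:1](=O)[O:3]1`. As drawn, from left to right, this step is a [2+2] cycloaddition of two ketenes to a 4-alkylidene beta-lactone (the diketene type).

Start with the molecule on the left, `C[CH:4]=[C:1]=O`. Reading along its chain, a methyl group sits on C4, C4 also holds a hydrogen, C4 is double-bonded to C1, and C1 is double-bonded to an oxygen that has no label. C1 carries no other group.

The molecule on the right is `COC=[C:8]=[O:3]`. Here C8 is double-bonded to O3 on one side and to an unlabelled carbon on the other. That unlabelled carbon holds a hydrogen and a methoxy group. The methoxy group therefore stands next to C8, one atom removed from it, while the methyl group of the other ketene stands directly on C4.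

Now read across to the product, `CO/C=[C:8]1\[C@H:4](C)[C:1](=O)[O:3]1`. Two bonds form: C4-C8 joins carbon to carbon, and C1-O3 joins carbon to oxygen. C4-C1 drops to a single bond, and C8-O3 drops to a single bond. So the molecule on the left gives up its carbon-carbon double bond and keeps its carbon-oxygen double bond, and the molecule on the right does the opposite.

The product holds one four-membered ring. Going round it, the atoms are C8, C4, C1 and O3, and then C8 again. Outside the ring, C1 keeps its unlabelled oxygen as a carbonyl group, so the ring is a lactone. C8 keeps its double bond to the unlabelled carbon, and that carbon still carries its hydrogen and its methoxy group, now as an alkylidene group on the ring. C4 ends up with four different neighbours: the methyl group, the hydrogen, C1 and C8. It is drawn with a defined configuration, and the double bond outside the ring is drawn with a defined geometry.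

Counted from the complex of the two partners, the energies are electronic, at B3LYP-D3(BJ)/def2-SVP in the gas phase; how far a bond has come is measured by the share made of its change in Wiberg bond order from end to end of the path. The step has a barrier of 16.3 kcal/mol and a reaction energy of -34.0 kcal/mol. The saddle point has C4-C8 at 1.71 Å (bond order 0.64) and C1-O3 at 2.49 Å (bond order 0.12). There the two forming bonds have come 38% of their way on the mean; in its class, 251 steps computed alike, the median is 33% and eight of ten lie between 26% and 44%: this step lies inside that span. Of these steps the half with a reaction energy of -30.8 kcal/mol or under has its saddle points at a median of 28%, the other half at 39%: in this class the bonds have come less far at the saddle points of the more downhill steps; this step is of the more downhill half. Its class beside two others computed alike, in the order of their median reaction energies; each gives that median and the median of how far the bonds have come at the saddle points: a 1,3-dipolar cycloaddition of a nitrile ylide to an alkyne, 46 steps: -91.5 kcal/mol, 16%; this step's class, 251 steps: -30.8 kcal/mol, 33%; a cheletropic loss of sulfur dioxide from a 3-sulfolene to a diene, 408 steps: +1.1 kcal/mol, 54%. Over the steps of this step's class the bond in C4-C8's place is the further along at the saddle point in 97 of every 100, the one in C1-O3's place in 0; in 3 the two are level or no call can be made; in this step C4-C8 is the further along. In this step's class the bonds have come within 11 points of the class's median in eight of ten or more of the steps: so much to allow for on a next step of the class; less far the more downhill that next step is. At the more reliable ωB97M-V/def2-TZVP the median reaction energy for the cheletropic loss of sulfur dioxide from a 3-sulfolene to a diene would be about +14 kcal/mol in place of +1.1 kcal/mol.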